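Bonds to make in `Fc1c(F)c(F)c([N:1]=[N+:3]=[N-:7])c(F)c1F.C[C:6](C=O)=[CH2:5]>>C[C@@:6]1(C=O)[N:7]=[N:3][N:1](c2c(F)c(F)c(F)c(F)c2F)[CH2:5]1`: N1-C5 and N7-C6. Nothing breaks outright as drawn. C5-C6 drops to a single bond, and N1-N3 drops to a single bond too.

As drawn, from left to right, this step is a 1,3-dipolar cycloaddition of an azide to an alkene.

I read the partners next. N1 carries the ring with five fluorines. C6 carries a methyl group and the aldehyde group, and C5 is a methylene end. The new ring of the product holds C5, C6, N7, N3 and N1. At the saddle point the reacting atoms form a ring of five atoms.

So I have my questions. How high is this saddle point? How far does that number differ from level to level? What reaction energy comes with it at each level?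

I fix the geometry now. The saddle point and the minima on both sides were optimised at B3LYP-D3(BJ)/def2-SVP, and every other level is a single point on those geometries. The level is B3LYP-D3(BJ)/def2-SVP in the gas phase, the energies are given in electronic energy and a barrier is counted from the separated molecules, unless something else is named.

I start from the geometry's own level, where the calculation gives a barrier of 12.1 kcal/mol at B3LYP-D3(BJ)/def2-SVP in the gas phase, in electronic energy, above the separated molecules. The first single point comes out with a barrier of 18.2 kcal/mol at B3LYP/6-31G(d)//B3LYP-D3(BJ)/def2-SVP in the gas phase, in electronic energy, above the separated molecules. The next one, on the same basis set, returns a barrier of 10.9 kcal/mol at B3LYP-D3(BJ)/6-31G(d)//B3LYP-D3(BJ)/def2-SVP in the gas phase, in electronic energy, above the separated molecules. A third on that basis set brings a barrier of 15.8 kcal/mol at M06-2X/6-31G(d)//B3LYP-D3(BJ)/def2-SVP in the gas phase, in electronic energy, above the separated molecules. On the other basis set I get a barrier of 21.3 kcal/mol at M06-2X/def2-TZVP//B3LYP-D3(BJ)/def2-SVP in the gas phase, in electronic energy, above the separated molecules. The last single point, on that same basis set, comes to a barrier of 15.7 kcal/mol at PBE0-D3(BJ)/def2-TZVP//B3LYP-D3(BJ)/def2-SVP in the gas phase, in electronic energy, above the separated molecules.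

Now the reaction energies, in the same order. The geometry's own level has a reaction energy of -22.8 kcal/mol at B3LYP-D3(BJ)/def2-SVP in the gas phase, in electronic energy, between the separate, relaxed molecules of the two sides. I note a reaction energy of -17.5 kcal/mol at B3LYP/6-31G(d)//B3LYP-D3(BJ)/def2-SVP in the gas phase, in electronic energy, between the separate, relaxed molecules of the two sides. Then comes a reaction energy of -24.2 kcal/mol at B3LYP-D3(BJ)/6-31G(d)//B3LYP-D3(BJ)/def2-SVP in the gas phase, in electronic energy, between the separate, relaxed molecules of the two sides. After that I write down a reaction energy of -29.8 kcal/mol at M06-2X/6-31G(d)//B3LYP-D3(BJ)/def2-SVP in the gas phase, in electronic energy, between the separate, relaxed molecules of the two sides. On the other basis set there is a reaction energy of -22.4 kcal/mol at M06-2X/def2-TZVP//B3LYP-D3(BJ)/def2-SVP in the gas phase, in electronic energy, between the separate, relaxed molecules of the two sides. I close the row with a reaction energy of -25.3 kcal/mol at PBE0-D3(BJ)/def2-TZVP//B3LYP-D3(BJ)/def2-SVP in the gas phase, in electronic energy, between the separate, relaxed molecules of the two sides.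

I go back to the barriers and set each single point against the geometry's own level, one at a time. In electronic energy in the gas phase, the change from B3LYP-D3(BJ)/def2-SVP to B3LYP/6-31G(d)//B3LYP-D3(BJ)/def2-SVP raises the barrier, counted from the separated molecules, by 6.1 kcal/mol. For the second single point, in electronic energy in the gas phase, the change from B3LYP-D3(BJ)/def2-SVP to B3LYP-D3(BJ)/6-31G(d)//B3LYP-D3(BJ)/def2-SVP lowers the barrier, counted from the separated molecules, by 1.2 kcal/mol. For the third, in electronic energy in the gas phase, the change from B3LYP-D3(BJ)/def2-SVP to M06-2X/6-31G(d)//B3LYP-D3(BJ)/def2-SVP raises the barrier, counted from the separated molecules, by 3.7 kcal/mol. On the other basis set, in electronic energy in the gas phase, the change from B3LYP-D3(BJ)/def2-SVP to M06-2X/def2-TZVP//B3LYP-D3(BJ)/def2-SVP raises the barrier, counted from the separated molecules, by 9.2 kcal/mol. And for the last single point, in electronic energy in the gas phase, the change from B3LYP-D3(BJ)/def2-SVP to PBE0-D3(BJ)/def2-TZVP//B3LYP-D3(BJ)/def2-SVP raises the barrier, counted from the separated molecules, by 3.6 kcal/mol.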